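Which groups sit on or next to the reacting atoms in `C/[N+:2]([CH2-:6])=[CH:3]\C#N.CO[CH:7]=[CH2:5]>>CO[C@@H:7]1[CH2:6][N:2](C)[C@@H:3](C#N)[CH2:5]1`? In the cyano-bearing molecule, N2 carries a methyl group and a formal positive charge. It has two carbon neighbours that take part: C6, a methylene end with a formal negative charge, and C3, which bears one hydrogen and the cyano group and is drawn doubly bonded to N2. In the methoxy-bearing molecule, C7 carries one hydrogen and the methoxy group, and C5, at the other end of the double bond, is a methylene end.

Which atoms can meet? The cyano-bearing molecule offers a chain of three atoms, C6, N2 and C3, with a carbon at each end. The methoxy-bearing molecule offers the two carbons of its double bond, C5 and C7. Three atoms and two atoms joined at both ends make a ring of five.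

Which end goes to which? The product settles this: C3-C5 forms and C6-C7 forms. The carbon with the cyano group is thereby joined to the methylene end of the double bond, and the methylene end C6 to the carbon with the methoxy group. C5-C7 drops to a single bond. The carbon-nitrogen double bond of the reactant is a single bond in the product, and the formal charges are gone.

What does the product look like? It is a five-membered ring of four carbons and one nitrogen. Going round it, we meet N2 with its methyl group, C3 with its cyano group, C5 as a methylene, C7 with its methoxy group, C6 as a methylene, and then N2 again. The cyano and methoxy groups stand on ring carbons separated by C5.

Does any hydrogen move? None does: each carbon keeps the hydrogens it has as drawn. The saddle point of this step has the exo shape.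

Each number in a solvent rests on single points at the gas-phase geometries, in electronic energy at B3LYP-D3(BJ)/def2-SVP, and is set against the gas phase; the barrier is counted from the complex of the two partners; up to 0.5 kcal/mol counts as about the same. For the step that closes this ring, the calculation finds a barrier of 7.0 kcal/mol in the gas phase. The conductor-like model raises the barrier by 1.9 kcal/mol in acetonitrile and raises it by 1.0 kcal/mol in toluene. The cyano group stays on C3 through the step, and the methoxy group stays on C7. SMD raises the barrier by 1.9 kcal/mol in acetonitrile and raises it by 0.8 kcal/mol in toluene. For each solvent the two continuum models, the conductor-like one and SMD, give barriers within 0.5 kcal/mol of each other. The methyl group stays on N2 through the step. The charges are IAO charges.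

The labelled atoms are N2, C3 and C6 of the cyano-bearing molecule and C5 and C7 of the methoxy-bearing molecule; at them C3-C5 forms, C6-C7 forms, and C5-C7 drops to a single bond. The labelled atoms bear 0.24 e less charge, whatever its sign, at the transition state than at the reactant end of the path. In every 100 steps computed alike whose labelled atoms bear over 0.10 e less charge, signs aside, at the transition state, acetonitrile in the conductor-like model lowers the barrier in 31, raises it in 34 and leaves it about the same in 35: this step belongs to the 34 with the higher barrier; in SMD acetonitrile raises this step's barrier.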